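Hydrogen member: `C[C:2]1(C)[CH:8]=[CH:6][CH:7]=[CH:1][S:5]1>>C[C:2](C)=[CH:8]/[CH:6]=[CH:7]\[CH:1]=[S:5]`. Isobutyl member: `CC(C)C[C:8]1=[CH:6][CH:7]=[CH:1][S:5][C:2]1(C)C>>CC(C)C[C:8](/[CH:6]=[CH:7]\[CH:1]=[S:5])=[C:2](C)C`. Taken from left to right as drawn, the one reaction is a six-electron ring opening of a 2H-thiopyran, in which the bond from sulfur to the saturated ring carbon breaks, to an open-chain thiocarbonyl compound with a cis middle double bond and so is the other.

Same in both the hydrogen member and the isobutyl member: the labelled atoms S5, C1, C7, C6, C8 and C2 and every bond change between them, so these go down once. Left-hand side of each: a six-membered ring of one sulfur and five carbons. In ring order the atoms run S5, C1, C7, C6, C8, C2, with two methyl groups on C2. Right-hand side of each: an open chain running from S5 through C1, C7, C6 and C8 to C2. S5-C2 breaks, and the ring is gone. S5-C1 rises to a double bond. C2-C8 rises to a double bond too, and C6-C7 rises to a double bond as well. C8-C6 drops to a single bond, and C7-C1 drops to a single bond. The one changed group sits on C8: a hydrogen atom in the hydrogen member, an isobutyl group in the isobutyl member. That holds on both sides, so the group stands directly on an atom whose bonds change, one bond away from C2, an end of S5-C2.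

For both members the reaction energy is taken between the reactant and the product, each at its lowest located minimum, right-hand side less left-hand side; what is compared throughout is the electronic reaction energy in the gas phase; the four numbers rest on the structures optimised at B3LYP-D3(BJ)/def2-SVP; which member has the lower, that is the more negative, reaction energy is said only for differences above 1.0 kcal/mol. Taken at B3LYP-D3(BJ)/def2-SVP, the reaction energy is 10.9 kcal/mol in the hydrogen member's case and 16.6 kcal/mol in the isobutyl member's: a difference of 5.7 kcal/mol, and the hydrogen member lies lower. The hydrogen member's reaction energy at B3LYP-D3(BJ)/def2-TZVP amounts to 10.0 kcal/mol, the isobutyl member's to 15.3 kcal/mol, so that the hydrogen member lies 5.3 kcal/mol lower. The difference, the isobutyl member's reaction energy less the hydrogen member's, is itself a reaction energy: that of a formal exchange, the isobutyl member's reaction run forwards and the hydrogen member's run backwards. The hydrogen member's reaction energy shifts by -0.9 kcal/mol between B3LYP-D3(BJ)/def2-SVP and B3LYP-D3(BJ)/def2-TZVP; the isobutyl member's shifts by -1.3 kcal/mol; with its sign, the difference is +5.7 kcal/mol before and +5.3 kcal/mol after the change, 0.4 kcal/mol apart. Within the class (263 counted pairs from 242 reactions), by size, reaction energies shift by 0.6 kcal/mol in the median and differences change by 0.4 kcal/mol; eight in ten differences change by no more than 0.7 kcal/mol; for the 222 pairs that can be ranked at B3LYP-D3(BJ)/def2-SVP, the ranking at B3LYP-D3(BJ)/def2-TZVP is the same in 216, reversed in none and too close to call in 6; that count includes this pair. For a pair of the class that was not counted, no correction is applied: the difference at B3LYP-D3(BJ)/def2-SVP is taken over at B3LYP-D3(BJ)/def2-TZVP, and eight times out of ten that misses by 0.7 kcal/mol or less; of the 222 ranked pairs the ranking survives in 216; for a single reaction energy the median shift is 0.6 kcal/mol, above the difference's 0.4 kcal/mol yet under two times that; the accuracy of either level is not what these counts test. Held against that rule, this pair's difference changes by 0.4 kcal/mol, within the rule's 0.7 kcal/mol; the ranking is the same both times: the hydrogen member lies lower at B3LYP-D3(BJ)/def2-SVP and at B3LYP-D3(BJ)/def2-TZVP.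

How often such an estimate holds was counted on some computed cases of the class; for further cases it may hold less often.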